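The question is which bonds change between the labelled atoms of this step, and what margin belongs on the barrier of a further step of its class. In the reactant `C/[N:9]=[C:2](\c1ccc(C(F)(F)F)cc1)[O:6][C:7](C)=O`, N9 carries a methyl group and is double-bonded to C2. C2 also bears a phenyl ring with a trifluoromethyl group para to the point of attachment, and its third partner is O6. O6 links C2 to C7, the carbonyl carbon of an acetyl group, which holds a methyl group and a carbonyl oxygen that has no label. In the product `C[N:9]([C:2](c1ccc(C(F)(F)F)cc1)=[O:6])[C:7](C)=O`, N9 has three carbon partners: its methyl group, C2 and C7. C2 is a carbonyl carbon with O6 as its oxygen, bonded to the aryl ring and to N9, and C7 is the carbonyl carbon of an acetyl group on nitrogen. Neither structure has a formal charge, and the two are isomers. As drawn, from left to right, this step is a Mumm rearrangement. In the reactant, C7 lies three bonds from N9, along the chain through O6 and C2. C7 passes from O6 to N9: the N9-C7 bond forms and the O6-C7 bond breaks. In the same step, C2-O6 rises to a double bond and C2-N9 drops to a single bond. All barriers rest on electronic energies from B3LYP-D3(BJ)/def2-SVP; each barrier stands above the reactant at its lowest located minimum; the geometries are those optimised in the gas phase, and a solvent model enters by single-point energies on them. For this step a barrier of 17.7 kcal/mol in a conductor-like polarizable continuum model of acetonitrile stands beside one of 17.1 kcal/mol in the SMD (solvation model based on density) continuum model of acetonitrile, a shift of -0.6 kcal/mol with the change of model. Among the steps counted for the class, 155 in all, the median shift of the barrier is -0.5 kcal/mol; eight of ten lie between -0.8 kcal/mol and -0.3 kcal/mol; this step belongs to those counted and lies within that span. As for a further step of this class, take 0.5 kcal/mol off its barrier in the conductor-like model of acetonitrile to estimate the one in the SMD model of acetonitrile, the margin being 0.3 kcal/mol (so far does the span reach from its median); the margin is on the shift alone, not on how true either model is; the margin of this class is larger than half of its median shift (0.3 kcal/mol against 0.5 kcal/mol): in eight of ten counted steps the barrier shifts the same way, by -0.8 kcal/mol at one end and -0.3 kcal/mol at the other. Carried out on this step, the rule gives 17.7 kcal/mol less 0.5 kcal/mol, that is 17.2 kcal/mol, and the calculation in the SMD model of acetonitrile has 17.1 kcal/mol; the gap, 0.1 kcal/mol, lies inside the margin; the barrier in the conductor-like model of acetonitrile, left as it is, lies 0.6 kcal/mol from the value computed in the SMD model of acetonitrile.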